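`C[CH:4](N)[C:5](C)(N)[CH2:1][OH:2]`

Which bonds have to be made and broken among C1, O2, C4 and C5 in the step `C[CH:4](N)[C:5](C)(N)[CH2:1][OH:2]>>C[CH:4](N)[CH2:1][C:5](C)(N)[OH:2]`? In this step a carbon-carbon bond forms, a carbon-oxygen bond forms, a carbon-carbon bond breaks and a carbon-oxygen bond breaks; the steps of its class, steps that start from one molecule, taken from two public data sets and computed anew, all share this pattern of bonds between the same elements. The sorting looks at the changing bonds and at which of them share an atom, at nothing beyond in the molecule; the members hold up to 10 non-hydrogen atoms.

What is the reactant? It is an open carbon chain, branched at C5, that runs from a methyl group through C4 and C5 to C1. Its end is the hydroxyl group on C1, with O2 as the oxygen.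

What sits at the reacting atoms? C4 carries an amino group, a methyl group and one hydrogen. C5 carries an amino group and a methyl branch, and it bears no hydrogen. C1 is a methylene carbon with two hydrogens.

Which bonds go and which come? C5-C4 breaks and C1-O2 breaks; C4-C1 forms and C5-O2 forms.

What shape do the reacting atoms take at the saddle point? They form a ring of four atoms there, with C4, C1, O2 and C5 as its members.

What is new in the product? C1 is now the methylene link between C4 and C5, and C5 bears a hydroxyl group beside its amino group and its methyl group. The product is an unbranched chain of five carbons.

Gas phase, electronic energies, barriers from the minimum at the reactant end of the path; the geometries come from B3LYP-D3(BJ)/def2-SVP.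

This step's barrier is 92.0 kcal/mol at B3LYP/def2-SVP and 92.5 kcal/mol at B3LYP-D3(BJ)/def2-SVP: it moves by +0.5 kcal/mol. The 95 steps of its class computed alike show -0.6 kcal/mol in the median for that change, eight of ten between -1.2 kcal/mol and 0.0 kcal/mol: this step lies over the upper end of that span. The barrier at B3LYP/def2-SVP with the class's median added came within 0.6 kcal/mol of the barrier at B3LYP-D3(BJ)/def2-SVP in eight of ten or more of these steps: allow for as much on a next step of the class. For this step the sum of 92.0 kcal/mol and the median is 91.4 kcal/mol; the barrier at B3LYP-D3(BJ)/def2-SVP is 92.5 kcal/mol, 1.1 kcal/mol away, outside the allowance; without the median the distance is 0.5 kcal/mol; on this step the median added makes the miss larger, not smaller. The 95 steps counted include this step.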